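On seeing the two structures, the forecaster reasoned that a quinone bearing bromine should be strongly electron-poor. As drawn, from left to right, this step is a Diels-Alder reaction. Partner A is `[CH2:2]=[CH:1]/[CH:9]=[CH:6]/C(F)(F)F`, which bears C1, C2, C6 and C9, and partner B is `O=C1C=CC(=O)[C:5](Br)=[CH:3]1`, which bears C3 and C5.

Read the drawings with me before anything else. C6 carries the trifluoromethyl group, C2 is the methylene end of the chain, C5 carries the bromine and C3 carries a hydrogen. Two bonds form, C2-C5 and C6-C3, and they close a new ring of six carbons. C1-C9 rises to a double bond, while C2-C1, C9-C6 and C5-C3 each drop to a single bond.

What would you make of the height of the climb? The forecaster reasoned that the trifluoromethyl group on C6 should weaken the donor character of partner A. The forecaster judged the pairing to be electronically mismatched, and it concluded that the barrier should be noticeably raised by that.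

And the two new bonds, how long should they be at the transition state? The forecaster argued that C3 should be the more electrophilic carbon of partner B, since the bromine should shield C5. The forecaster reasoned that C5 would become quaternary, so that C2-C5 should trail C6-C3. From there the forecaster expected C6-C3 to be the shorter forming bond and C2-C5 the longer.

What about the look of the transition state as a whole? The forecaster pictured a moderately exothermic reaction, and it concluded that the transition state should be central, with both bonds partly developed.

Now to the calculation. The transition state it locates is endo, with the reacting atoms in a ring of six atoms, and it has a single imaginary frequency of 440i cm-1. Along the path the bonds change in one stage.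

How long is C2-C5 there? The optimised structure has a C2-C5 distance of 2.29 Å at the transition state. The forecast of 2.40 Å for C2-C5 was 0.11 Å too long, which counts as a hit. And C6-C3? The same structure has a C6-C3 distance of 2.15 Å. The forecast of 2.20 Å for C6-C3 was 0.05 Å too long, which counts as a hit. For scale, you can set those beside the product end of the path, which has a C2-C5 distance of 1.53 Å at the product end of the path and a C6-C3 distance of 1.56 Å.

Lengths are one measure, and now you need a second. By bond order is meant the Wiberg bond order in the IAO basis, by charge the IAO charge, at B3LYP-D3(BJ)/def2-SVP. How far have the forming bonds come? The transition state has a C2-C5 bond order of 0.33 at the transition state and a C6-C3 bond order of 0.40. Inside partner A you read a C1-C9 bond order of 1.41, a C2-C1 bond order of 1.48 and a C9-C6 bond order of 1.40. The ring of partner B contributes a C5-C3 bond order of 1.38. C2-C5 has covered 32% of the way to its product bond order, and C6-C3 has covered 42% of the way to its product bond order. The two forming bonds have made 37% of their change in bond order on average. The blind forecast that the transition state would be central does not hold: the transition state is early.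

Has charge moved across between the partners? At this point partner A has given up 0.15 e of charge at the transition state, and partner B has taken up 0.15 e of charge at the transition state. And the motion across the saddle point? C2-C5 makes up 56% of the stretching of the two forming bonds in the imaginary mode, and C6-C3 makes up 44% of the stretching of the two forming bonds in the imaginary mode.

What remains is the energy. The level is ωB97M-V/def2-TZVP//B3LYP-D3(BJ)/def2-SVP in the gas phase and the energies are given in electronic energy, unless something else is named; a barrier is counted from the separated molecules. From start to finish the step has a reaction energy of -42.5 kcal/mol in electronic energy between the separate, relaxed molecules of the two sides at ωB97M-V/def2-TZVP//B3LYP-D3(BJ)/def2-SVP in the gas phase.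

What does the climb cost? Begin with the two partners at the saddle point, each pulled into the shape it has there, and with the contact between them. The 22.6 kcal/mol of electronic energy to distort partner A, the 12.9 kcal/mol of electronic energy to distort partner B and the electronic interaction energy of -25.6 kcal/mol between them add up to the barrier of 9.9 kcal/mol in electronic energy above the separated molecules at B3LYP-D3(BJ)/def2-SVP in the gas phase. For the step as a whole, the calculation arrives at a barrier in electronic energy above the separated molecules at ωB97M-V/def2-TZVP//B3LYP-D3(BJ)/def2-SVP in the gas phase that comes to 17.4 kcal/mol. The blind forecast of 20.0 kcal/mol for the barrier in electronic energy above the separated molecules at ωB97M-V/def2-TZVP//B3LYP-D3(BJ)/def2-SVP in the gas phase was 2.6 kcal/mol too high.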